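`C/[N:1]=[C:5](\C(F)(F)F)[O:6][c:7]1ccccc1`

C7-N1 has to be made and C7-O6 has to be broken in `C/[N:1]=[C:5](\C(F)(F)F)[O:6][c:7]1ccccc1>>C[N:1]([C:5](C(F)(F)F)=[O:6])[c:7]1ccccc1`. As drawn, from left to right, this step is a Chapman rearrangement. The left side is a single molecule, an imidate, and the right side is a single molecule, an amide, an isomer of the imidate. In the imidate, N1 carries a methyl group and a double bond to C5. C5 also bears a trifluoromethyl group and O6, and O6 is tied to the phenyl ring at C7, a ring carbon. O6 has two neighbours here, C5 and C7, and N1 has two as well, the methyl carbon and C5. In the amide, N1 has three carbon neighbours: the methyl carbon, C5 and C7. It carries no hydrogen. O6 has C5 as its one neighbour, and C5 is now a carbonyl carbon with the trifluoromethyl group as its carbon substituent. Reading across the drawing, C7 passes from O6 to N1, and these two atoms are both neighbours of C5. O6-C5 rises to a double bond. C5-N1 drops to a single bond. Both levels are run on one set of geometries, from B3LYP-D3(BJ)/def2-SVP; all energies are electronic energies in the gas phase; each reaction energy is taken between the reactant and the product, each at its lowest located minimum. This step's reaction energy is -19.9 kcal/mol at M06-2X/def2-TZVP and -21.6 kcal/mol at ωB97M-V/def2-TZVP: a shift of -1.7 kcal/mol. Among the 151 steps counted for this class, the shift has its median at -1.2 kcal/mol; -1.7 kcal/mol to -0.7 kcal/mol holds eight of ten; among those counted, this step lies at the lower end of that span. For a further step of this class, take 1.2 kcal/mol off its reaction energy at M06-2X/def2-TZVP to estimate the one at ωB97M-V/def2-TZVP; 0.5 kcal/mol is the margin (how far that span reaches from its median); the margin is on the shift between the two levels alone, not on how accurate either level is. Worked on this step, -19.9 kcal/mol less 1.2 kcal/mol makes -21.1 kcal/mol, where ωB97M-V/def2-TZVP gives -21.6 kcal/mol, 0.5 kcal/mol away, inside the margin.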